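Question: how does the computed barrier of each of two unimolecular reactions with four reacting atoms read in five kinds of energy, from electronic energy to free energy, and what do the two sets show side by side?

The first reaction is `C/[C:2](O)=[N:9]\[C:1](O)=[CH2:6]>>C[C:2]1(O)[N:9]=[C:1](O)[CH2:6]1` and the second reaction is `C[CH:5]1[C:7](=O)[O:4][C:12]1=O>>C[CH:5]=[C:7]=O.O=[C:12]=[O:4]`.

What goes into the first reaction is one open chain, `C/[C:2](O)=[N:9]\[C:1](O)=[CH2:6]`. Its backbone runs from C2 through N9 and C1 to C6. C2 bears a methyl group and a hydroxyl group and is drawn with a double bond to N9. N9 is joined by a single bond to C1. C1 bears another hydroxyl group and is drawn with a double bond to C6, a terminal methylene carbon. The chain holds two double bonds with one single bond between them, one double bond from carbon to nitrogen and one from carbon to carbon. The two ends, C2 and C6, are unbonded at the start. C2-C6 forms, and the chain closes on itself. C1-C6 drops to a single bond, C1-N9 rises to a double bond, and C2-N9 drops to a single bond. The product, `C[C:2]1(O)[N:9]=[C:1](O)[CH2:6]1`, holds a ring of four atoms. In it C2 has four single bonds: to its methyl group, to its hydroxyl group, to N9 and to C6. C6 is still a methylene group, now a member of the ring. The one double bond that remains lies between C1 and N9, inside the ring. The methyl group and both hydroxyl groups are carried through unchanged. New at the end are a ring and a carbon-carbon single bond; one molecule goes in and one comes out. How high is the climb to the saddle point?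

All barriers here stand at ωB97M-V/def2-TZVP on geometries from B3LYP-D3(BJ)/def2-SVP in the gas phase; each barrier is counted from the minimum at the reactant end of the path. The frequencies at B3LYP-D3(BJ)/def2-SVP give the zero-point and thermal terms; the temperature is 298.15 K. From electronic energy to free energy, the first reaction's barrier in kcal/mol reads 33.5, 32.9 (zero-point energy added), 32.3 (enthalpy), 33.8 (free energy, harmonic, 1 atm), 33.6 (free energy, low modes after Grimme, 1 M).

The second reaction starts from a ring, `C[CH:5]1[C:7](=O)[O:4][C:12]1=O`. It is a ring of four atoms. Going round, C5 is joined to C7, C7 to O4, O4 to C12, and C12 back to C5. C5 carries a hydrogen and a methyl group. C7 and C12 each carry a carbonyl oxygen outside the ring, and O4 is the ring oxygen between them. C5-C12 breaks and C7-O4 breaks; these are two ring bonds that share no atom, and the ring falls into two parts. C5-C7 rises to a double bond, and C12-O4 rises to a double bond. One part is `C[CH:5]=[C:7]=O`, methylketene, in which C7 is doubly bonded both to C5 and to its own oxygen. The other part is `O=[C:12]=[O:4]`, carbon dioxide, in which C12 stands between O4 and the oxygen it carried from the start. What is there at the end is two open molecules, each with two double bonds on one carbon; the ring is gone.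

The barrier of the second reaction, kind by kind, in kcal/mol: 35.0 (electronic energy), 32.8 (with zero-point energy), 33.1 (enthalpy), 32.2 (free energy, harmonic, 1 atm), 32.4 (free energy, low modes after Grimme, 1 M).

Now the two side by side, read off the drawings. In each reaction the reacting atoms form a ring of four atoms at the transition state, and in each, four bonds change. Each reactant has one methyl group on a reacting carbon. Beyond that the drawings part ways. One reaction closes a ring and the other opens one. In one a single bond forms and none breaks; in the other two bonds break and none forms. One set of reacting atoms holds a nitrogen and three carbons, the other an oxygen and three carbons. One molecule bears hydroxyl groups, the other carbonyl groups. On the count of molecules and on hydrogen, the second reaction's one reactant molecule ends as two molecules, the first reaction's stays one; in neither is a hydrogen among the atoms whose bonds form or break.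

What does zero-point energy do to each barrier? In the calculation, adding zero-point energy moves the second reaction's barrier by -2.2 kcal/mol and the first reaction's by -0.6 kcal/mol: the second reaction's step is the lower by 1.6 kcal/mol. And the passage from enthalpy to free energy? Here from enthalpy to free energy (harmonic, 1 atm) the first reaction's barrier shifts by +1.5 kcal/mol and the second reaction's by -0.9 kcal/mol; 2.4 kcal/mol lies between the two steps, and the higher one is the first reaction's. Where do the two zero-point steps sit among other computed reactions of their own kind? Among the 5,363 computed reactions in which one molecule stays one the zero-point step has a median of -2.2 kcal/mol and its first and last tenth at -3.9 kcal/mol and -0.9 kcal/mol: the first reaction's, -0.6 kcal/mol, lies above the last. -2.2 kcal/mol is the second reaction's zero-point step; the 1,588 computed reactions in which one molecule ends as more have a median of -4.2 kcal/mol, with the first tenth at -6.1 kcal/mol and the last at -2.3 kcal/mol: it lies above the last. What does the change of standard state in the last entry of each set do? A move of the standard state from 1 atm to 1 M changes neither free-energy barrier: one species goes in and one saddle point comes out in each reaction. In which order do the two barriers stand at the start of the ladder and at its end? By the computed values, the second reaction's barrier is the higher by 1.5 kcal/mol in electronic energy and the lower by 1.2 kcal/mol in free energy (low modes after Grimme, 1 M): the two have changed places. Which reaction has the lower zero-point step, and how common is that among such pairs? The zero-point step is the lower for the reaction whose molecule ends as more, as in 66 of 100 pairs of this kind.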